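In `CC(C)(C)C[S:5][O:1][CH2:7][C:6]#[C:9]C(F)(F)F>>CC(C)(C)C[S@@:5](=[O:1])[C:9](C(F)(F)F)=[C:6]=[CH2:7]`, S5 carries a neopentyl group and a single bond to O1, O1 is tied to the methylene carbon C7, and C7 stands on C6, whose triple bond runs to C9, which bears the trifluoromethyl group. What must change to reach the right-hand side? Reading the two sides against each other, C9-S5 forms and C7-O1 breaks. O1-S5 rises to a double bond, C6-C7 rises to a double bond as well, and C9-C6, drawn triple on the left, is drawn double on the right. The neopentyl group stays on S5 and the trifluoromethyl group stays on C9.

The step drawn here, read from left to right, is a [2,3]-sigmatropic rearrangement of a propargylic sulfenate to an allenyl sulfoxide.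

At the saddle point the reacting atoms S5, O1, C7, C6 and C9 form a ring of five atoms. That saddle point and the minima on both sides were optimised at B3LYP-D3(BJ)/def2-SVP, and every other level here is a single point on those geometries. A careful reader has three questions before quoting anything for this step. How high does the saddle point stand? How far apart do the numbers lie from one level to the next? Which side of the step lies lower at each level?

Every energy needs its terms stated, and here unless something else is named, an energy here is an electronic energy at B3LYP-D3(BJ)/def2-SVP in the gas phase, and a barrier is counted from the reactant at its lowest located minimum. For the structures as optimised, the calculation gives a barrier of 19.0 kcal/mol in electronic energy above the reactant at its lowest located minimum at B3LYP-D3(BJ)/def2-SVP in the gas phase. That is one number at one level, and the sceptic asks for the next. What does B3LYP-D3(BJ)/def2-TZVP make of this saddle point? On those geometries the calculation returns a barrier of 12.8 kcal/mol in electronic energy above the reactant at its lowest located minimum at B3LYP-D3(BJ)/def2-TZVP//B3LYP-D3(BJ)/def2-SVP in the gas phase. And ωB97X-D/def2-TZVP? Here the step carries a barrier of 16.7 kcal/mol in electronic energy above the reactant at its lowest located minimum at ωB97X-D/def2-TZVP//B3LYP-D3(BJ)/def2-SVP in the gas phase. What remains is M06-2X/6-311+G(d,p). On the same geometries the calculation yields a barrier of 21.0 kcal/mol in electronic energy above the reactant at its lowest located minimum at M06-2X/6-311+G(d,p)//B3LYP-D3(BJ)/def2-SVP in the gas phase.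

Now the two sides of the step: where does the right-hand side lie against the left? The optimised structures answer with a reaction energy of 4.3 kcal/mol in electronic energy between the separate, relaxed molecules of the two sides at B3LYP-D3(BJ)/def2-SVP in the gas phase. Next comes a reaction energy of -8.0 kcal/mol in electronic energy between the separate, relaxed molecules of the two sides at B3LYP-D3(BJ)/def2-TZVP//B3LYP-D3(BJ)/def2-SVP in the gas phase. The third entry is a reaction energy of -5.6 kcal/mol in electronic energy between the separate, relaxed molecules of the two sides at ωB97X-D/def2-TZVP//B3LYP-D3(BJ)/def2-SVP in the gas phase. The last entry is a reaction energy of 5.6 kcal/mol in electronic energy between the separate, relaxed molecules of the two sides at M06-2X/6-311+G(d,p)//B3LYP-D3(BJ)/def2-SVP in the gas phase.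

One thing is still to be known: how large is each difference in the barrier against the level of the geometry, and with which sign? In electronic energy in the gas phase, the change from B3LYP-D3(BJ)/def2-SVP to B3LYP-D3(BJ)/def2-TZVP//B3LYP-D3(BJ)/def2-SVP lowers the barrier, counted from the reactant at its lowest located minimum, by 6.2 kcal/mol. Next, in electronic energy in the gas phase, the change from B3LYP-D3(BJ)/def2-SVP to ωB97X-D/def2-TZVP//B3LYP-D3(BJ)/def2-SVP lowers the barrier, counted from the reactant at its lowest located minimum, by 2.3 kcal/mol. Finally, in electronic energy in the gas phase, the change from B3LYP-D3(BJ)/def2-SVP to M06-2X/6-311+G(d,p)//B3LYP-D3(BJ)/def2-SVP raises the barrier, counted from the reactant at its lowest located minimum, by 2.1 kcal/mol.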